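The drawing puts an acetyl group and a trifluoromethyl group on one and the same ring carbon, and that carbon is a reacting atom: `CC(=O)[C@:9]1(C(F)(F)F)[CH2:7][C:4](=O)[O:8]1>>CC(=O)[C:9](C(F)(F)F)=[CH2:7].O=[C:4]=[O:8]`. As drawn, from left to right, this step is a loss of carbon dioxide from a beta-lactone ([2+2] cycloreversion to an alkene).

The starting molecule is a four-membered ring of three carbons and one oxygen. Its ring atoms run C9, C7, C4, O8 and back to C9. C9 carries four different things: the ring oxygen O8, the ring methylene C7, the acetyl group and the trifluoromethyl group, and the drawing fixes its configuration. C7 is a plain methylene with two hydrogens, joined to C9 on one side and to C4 on the other. C4 is the carbonyl carbon of the lactone: it bears an exocyclic oxygen and has single bonds to O8 and to C7. O8 links C4 to C9. The acetyl group and the trifluoromethyl group each hang from C9 by one bond, and the drawing shows no bond change inside either group.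

Two ring bonds break, C7-C4 and C9-O8. These two bonds share no atom, so the ring comes apart into two fragments of two ring atoms each: C7 with C9, and C4 with O8. C7-C9 rises to a double bond, and O8-C4 rises to a double bond. The product side holds two molecules, and neither has a ring. The new alkene has a methylene end at C7 and bears the acetyl and trifluoromethyl groups at C9, where the stereocentre is gone, while C4 now bears two doubly bonded oxygens in carbon dioxide.

Geometries from B3LYP-D3(BJ)/def2-SVP; on them electronic energies in the gas phase, barriers from the reactant at its lowest located minimum. At B3LYP/def2-SVP this step's barrier is 42.4 kcal/mol, at B3LYP-D3(BJ)/def2-SVP 41.6 kcal/mol: a move by -0.8 kcal/mol. Of its class 166 steps are computed alike: for them that move has a median of -0.8 kcal/mol, and eight of ten lie between -1.3 kcal/mol and -0.5 kcal/mol: this step lies inside that span. What to allow for on a next step of this class computed alike: 0.5 kcal/mol around the barrier at B3LYP/def2-SVP with the class's median added, as in eight of ten or more of these steps. On this step itself 42.4 kcal/mol with the median added gives 41.6 kcal/mol, 0.0 kcal/mol from the 41.6 kcal/mol at B3LYP-D3(BJ)/def2-SVP: within that allowance.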